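Six reacting atoms form the ring at the saddle point of this step, `[H]/[N:9]=[C:4](\C)[NH:5][CH2:2][CH:7](C)C>>C[C:7](C)=[CH2:2].[H]/[N:5]=[C:4](\C)[NH2:9]`: N9, C4, N5, C2, C7 and H7. I start with what the drawing tells me. C4 carries a methyl group and both nitrogens. N9 bears one hydrogen of its own, and N5 is bonded to C2. C2 is a methylene group joined to C7, and C7 holds two methyl groups and H7.

Reading across the arrow, H7 leaves C7 and ends up on N9, so one bond forms and two break. N9-H7 forms, H7-C7 breaks and N5-C2 breaks. C7-C2 rises to a double bond, and so does C4-N5, while C4-N9 drops to a single bond. The carbon chain leaves as `C=C(C)C`, and the nitrogen part stays behind as `[H]/N=C(\C)N`.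

The saddle point and the minima on both sides were optimised at B3LYP-D3(BJ)/def2-SVP. Every other level here is a single point on those geometries. Two questions matter to me as a synthetic chemist. How high is the barrier for this step, and how far does that number differ from level to level?

The level is B3LYP-D3(BJ)/def2-SVP in the gas phase and the energies are given in electronic energy, unless something else is named; a barrier is counted from the minimum at the reactant end of the path. On the optimised structures, the step carries a 53.5 kcal/mol barrier in electronic energy above the minimum at the reactant end of the path at B3LYP-D3(BJ)/def2-SVP in the gas phase. The first single point brings a 54.2 kcal/mol barrier in electronic energy above the minimum at the reactant end of the path at B3LYP/def2-SVP//B3LYP-D3(BJ)/def2-SVP in the gas phase. Next comes a 59.3 kcal/mol barrier in electronic energy above the minimum at the reactant end of the path at M06-2X/def2-TZVP//B3LYP-D3(BJ)/def2-SVP in the gas phase. The last single point brings a 59.1 kcal/mol barrier in electronic energy above the minimum at the reactant end of the path at ωB97M-V/def2-TZVP//B3LYP-D3(BJ)/def2-SVP in the gas phase.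

Now the two ends of the path, which raise a third question: what separates the starting material from the two products? The optimised minima give a 14.8 kcal/mol reaction energy in electronic energy between the minima at the two ends of the path at B3LYP-D3(BJ)/def2-SVP in the gas phase. The first single point brings a 13.5 kcal/mol reaction energy in electronic energy between the minima at the two ends of the path at B3LYP/def2-SVP//B3LYP-D3(BJ)/def2-SVP in the gas phase. The second gives a 14.3 kcal/mol reaction energy in electronic energy between the minima at the two ends of the path at M06-2X/def2-TZVP//B3LYP-D3(BJ)/def2-SVP in the gas phase, and the third gives a 14.0 kcal/mol reaction energy in electronic energy between the minima at the two ends of the path at ωB97M-V/def2-TZVP//B3LYP-D3(BJ)/def2-SVP in the gas phase.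

Back to the barrier, to see the differences one level at a time. Taking the first single point, going from B3LYP-D3(BJ)/def2-SVP to B3LYP/def2-SVP//B3LYP-D3(BJ)/def2-SVP, in electronic energy in the gas phase, moves the barrier, counted from the minimum at the reactant end of the path, by 0.7 kcal/mol, which counts as about the same. For the second, going from B3LYP-D3(BJ)/def2-SVP to M06-2X/def2-TZVP//B3LYP-D3(BJ)/def2-SVP, in electronic energy in the gas phase, raises the barrier, counted from the minimum at the reactant end of the path, by 5.8 kcal/mol. For the third, going from B3LYP-D3(BJ)/def2-SVP to ωB97M-V/def2-TZVP//B3LYP-D3(BJ)/def2-SVP, in electronic energy in the gas phase, raises the barrier, counted from the minimum at the reactant end of the path, by 5.6 kcal/mol.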